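`C[S@@:4](=[O:6])[S:3][CH:8](C1CC1)C1CC1>>C[S:4][OH:6].C1CC1[C:8](C1CC1)=[S:3]`

`CC(=O)OC[CH:8](COC(C)=O)[S:3][S@@:4](C)=[O:6]>>CC(=O)OC[C:8](COC(C)=O)=[S:3].C[S:4][OH:6]`

As drawn, from left to right, either reaction is a syn elimination of a thiosulfinate over five centres, giving a thiocarbonyl compound and a sulfenic acid.

One thing differs between the two structures: what hangs on C8. In the cyclopropyl member, the first reaction shown, C8 carries two cyclopropyl rings, each a three-membered carbon ring joined through one ring carbon. In the acetoxymethyl member, the second one, C8 carries two acetoxymethyl groups, each a methylene joined to C8, with an oxygen on that methylene and an acetyl group on the oxygen.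

The rest of the reactant is common to both. C8 also bears H8 and is bonded to S3, S3 is bonded to S4, and S4 bears a methyl group and a doubly bonded O6. Worth keeping in mind as a chain: H8, C8, S3, S4, O6.

The reaction happens along that chain. O6 picks up H8, so H8-O6 forms. C8-H8 breaks, and S3-S4 breaks. C8-S3 rises to a double bond, and S4-O6 drops to a single bond. At the transition state, these five atoms form the ring.

So the varied group sits directly on a reacting atom, C8, in both members. No bond inside that group forms or breaks.

Each reaction gives two products. One is the thiocarbonyl compound: C8 doubly bonded to S3, still carrying its two cyclopropyl rings or its two acetoxymethyl groups. The other is the sulfenic acid, identical for both members: methyl on S4, S4 bonded to O6, the former H8 on O6.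

Two barriers that lie 1.0 kcal/mol or less apart count as too close to call; the geometries come from B3LYP-D3(BJ)/def2-SVP for both kinds of energy, the harmonic frequencies from the same level; for either member a barrier is the height above the reactant at its lowest located minimum; all barriers here come from one level, B3LYP-D3(BJ)/def2-SVP, in the gas phase; a zero-point-corrected energy holds the electronic energy and the zero-point energy of the harmonic vibrations.

For the cyclopropyl member the barrier in electronic energy is 13.3 kcal/mol, for the acetoxymethyl member it is 15.0 kcal/mol: the two lie 1.7 kcal/mol apart, and the cyclopropyl member has the lower barrier.

The cyclopropyl member comes to a barrier of 9.8 kcal/mol in the zero-point-corrected energy, the acetoxymethyl member to one of 10.9 kcal/mol, a gap of 1.1 kcal/mol with the cyclopropyl member as the lower.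

With the change of the kind of energy the cyclopropyl member's barrier moves by -3.5 kcal/mol and the acetoxymethyl member's by -4.1 kcal/mol; the gap between the two, counted as the acetoxymethyl member's barrier less the cyclopropyl member's, changes from +1.7 kcal/mol to +1.1 kcal/mol, by 0.6 kcal/mol.

With 64 pairs of 51 reactions of this class counted, by size, the median move is 3.5 kcal/mol for a barrier and 0.1 kcal/mol for a gap, and eight gaps of ten move by 0.2 kcal/mol or less; where the gap is called in electronic energy, in 32 pairs, the order holds in the zero-point-corrected energy in 30, turns in none and is too close to call in 2; this pair is one of those counted.

When a further pair of the class is taken up, the gap in the zero-point-corrected energy is usually found within 0.2 kcal/mol of the gap in electronic energy; the barriers themselves move at least twice as far: 3.5 kcal/mol in the median against 0.1 kcal/mol; how true the harmonic treatment is lies outside these numbers.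

Worked on this pair: a move of 0.6 kcal/mol, beyond the 0.2 kcal/mol that eight of ten keep; the pair's order holds: the cyclopropyl member has the lower barrier in electronic energy and in the zero-point-corrected energy.

How often such an estimate holds was counted on some computed cases of the class; for further cases it may hold less often.

A basis as small as def2-SVP describes oxidised sulfur poorly. Outside that comparison, on the same geometries, the more reliable ωB97M-V/def2-TZVP gives electronic barriers of 27.3 kcal/mol for the cyclopropyl member and 25.0 kcal/mol for the acetoxymethyl member. By those values the acetoxymethyl member has the lower barrier, the reverse of the order found above. With zero-point energy, by the same corrections as above, they become 23.8 kcal/mol for the cyclopropyl member and 20.9 kcal/mol for the acetoxymethyl member, so there the acetoxymethyl member has the lower barrier, the reverse of the order found above.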